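`c1cc(NC(Nc2ccc(F)cc2F)=O)cc(c1)-c1n2ccn[c:5]([NH:6][C:3](=[O:4])[c:1]3c(c(Cl)ccc3)Cl)c2nc1`

The part that moves is the amide link C3-N6, shown here in the whole molecule: `c1cc(NC(Nc2ccc(F)cc2F)=O)cc(c1)-c1n2ccn[c:5]([NH:6][C:3](=[O:4])[c:1]3c(c(Cl)ccc3)Cl)c2nc1`. The motion is a turn around the bond from carbon to nitrogen in an N-aryl amide. On the carbonyl side, C3 carries O4 and the aryl carbon C1, which belongs to a benzene ring with chlorine on the ring carbon beside C1 and on the next carbon along. On the nitrogen side, N6 carries H6 and C5. C5 is a carbon of a fused bicycle, a pyrazine ring sharing an edge with an imidazole ring, and it sits between a ring nitrogen and a fusion carbon. From the imidazole ring, a phenyl ring leads out to a urea and then to a benzene ring with two fluorine atoms, all of it well away from the moving part. A neural network potential named OrbMol v2 yielded both geometries and energies.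

The drawing leaves a few things open. Which atom faces O4 at each end of the turn? How far does C3-N6 stretch once the carbonyl leaves the amide plane? Does N6 pucker on the way? Does the carbonyl itself change? Does the bond from N6 to the ring stay put while C3-N6 turns? What is the barrier, and do the two ends share an energy?

Take the shape first, point by point. Before the turn H6 stands on the side of O4, and after the turn C5 does. Before the turn the dihedral angle O4-C3-N6-H6 is about 20°, at the saddle point 67°, after the turn about 155°. The dihedral angle O4-C3-N6-C5 moves from about 175° through -75° at the transition state to about 5°. At the transition state H6 and C5 straddle the carbonyl plane and lean toward O4. C3-N6 comes to 1.45 Å in the transition state, against 1.38 Å before the turn and 1.38 Å after the turn. The angle sum at N6 reads about 350° in the transition state, against 357° before the turn and 353° after the turn. C3-C1 passes from 1.50 Å before the turn to 1.50 Å at the transition state and to 1.51 Å after the turn. C3-O4 runs from 1.21 Å before the turn to 1.20 Å at the saddle and to 1.21 Å after the turn. C5-N6 turns as well on the way.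

Now the energies. Values are gas-phase electronic energy, counted from the starting minimum. The turn passes through a saddle point 10.7 kcal/mol above the start. A single starting conformer underlies the barrier. The end lies 3.1 kcal/mol above the start. That leaves a return barrier of 7.6 kcal/mol. OrbMol v2 imitates ωB97M-V in def2-TZVPD. The walk above covers one route for the amide. Just one of the two ways over the top was followed.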